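The bond to make in `C[C:2]#[N+:4][CH-:7]/[C:1](C)=[N:3]/c1cccc(F)c1>>C[c:2]1[n:4][cH:7][c:1](C)[n:3]1-c1cccc(F)c1` is C2-N3, and no bond has to break outright. Now read the drawing with me. C2 carries a methyl group and a triple bond to N4, which bears the formal positive charge. N4 is joined to C7, which bears the formal negative charge. C7 is joined to C1, and C1 carries the other methyl group and a double bond to N3. N3 carries the fluorophenyl group. So the open chain C2, N4, C7, C1, N3 has to close on itself. The step drawn here, read from left to right, is a ring closure of a C-imidoyl nitrile ylide to an imidazole. The product holds a five-membered ring and has no formal charges. In the same step, C2-N4 drops to a double bond, C7-C1 rises to a double bond, and C1-N3 drops to a single bond.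

So what do you need to ask? How far apart are C2 and N3 at the saddle point? How far has each bond moved by then? Does charge shift on the two atoms being joined? And how high is the barrier?

Take the distance. The optimised transition state has a C2-N3 distance of 2.62 Å at the transition state, and the closed ring ends with a C2-N3 distance of 1.39 Å at the product end of the path. Next, the bonding, and by bond order is meant the Wiberg bond order in the IAO basis, by charge the IAO charge, at B3LYP-D3(BJ)/def2-SVP. At the saddle point you find C2-N3 with a bond order of 0.16 at the transition state, and C2-N3 stands at 8% of its change in bond order. The bonds around the chain stand at C2-N4 with a bond order of 2.14, C7-C1 with a bond order of 1.20 and C1-N3 with a bond order of 1.63. Where does that put the saddle point on the path? The saddle point is early.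

What about the charges on the two atoms being joined? Compare each atom with itself. The calculation has 0.06 e on C2 at the reactant end of the path and -0.32 e on N3. Then it has 0.12 e on C2 at the transition state and -0.33 e on N3.

How high is the climb? For the energies, energies are given in free energy (low modes after Grimme, 1 M) at ωB97M-V/def2-TZVP//B3LYP-D3(BJ)/def2-SVP in the gas phase, unless something else is named, and a barrier is counted from the minimum at the reactant end of the path. The calculation gives a 1.3 kcal/mol barrier in free energy (low modes after Grimme, 1 M) above the minimum at the reactant end of the path at ωB97M-V/def2-TZVP//B3LYP-D3(BJ)/def2-SVP in the gas phase. And where does the step end? It ends with a -59.5 kcal/mol reaction energy in free energy (low modes after Grimme, 1 M) between the minima at the two ends of the path at ωB97M-V/def2-TZVP//B3LYP-D3(BJ)/def2-SVP in the gas phase.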